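`C[C@@]1(C(F)(F)F)C[C@@H:1]2[N:5]=[N:6][C@@:8]1(C)[N:4]=[N:2]2`

Put your finger on C8-N4 and N2-C1 in this reaction: `C[C@@]1(C(F)(F)F)C[C@@H:1]2[N:5]=[N:6][C@@:8]1(C)[N:4]=[N:2]2>>C[C@@]1(C(F)(F)F)C[CH:1]=[N:5][N:6]=[C:8]1C.[N:2]#[N:4]`. As drawn, from left to right, this step is a retro-Diels-Alder loss of dinitrogen from the bicyclic adduct of an azine and an alkene. C8-N4 and N2-C1 are the two bonds that break. What stands on the left? One molecule, `C[C@@]1(C(F)(F)F)C[C@H:1]2[N:2]=[N:4][C@:8]1(C)[N:6]=[N:5]2`, with C1 and C8 as its bridgeheads and three bridges of two atoms each between them: N5 and N6, doubly bonded; N4 and N2, doubly bonded; and a methylene group joined to a ring carbon. What stands on the right? Two molecules: `[N:2]#[N:4]`, which is dinitrogen, built from N4 and N2, and `C[C:8]1=[N:6][N:5]=[CH:1]C[C@@]1(C)C(F)(F)F`, a six-membered ring with its two nitrogens, N5 and N6, next to each other. And what is made? The new bonds are multiple bonds between atoms that were already joined. C8-N6 rises to a double bond. C1-N5 rises to a double bond. N4-N2 rises to a triple bond, and N5-N6 drops to a single bond. What sits at the reacting atoms? C1 carries one hydrogen and the methylene group. C8 carries a methyl group and the ring carbon, and that ring carbon bears a second methyl group and the trifluoromethyl group. Each reaction energy is taken between the separate, relaxed molecules of the two sides; both levels are run on one set of geometries, from B3LYP-D3(BJ)/def2-SVP; the energies are electronic, in the gas phase. This step's reaction energy is -33.6 kcal/mol at B3LYP-D3(BJ)/def2-SVP and -36.7 kcal/mol at ωB97M-V/def2-TZVP, a shift of -3.1 kcal/mol. Over 538 counted steps of this class, the same change of level shifts the reaction energy by -3.1 kcal/mol in the median, by -3.6 kcal/mol to -2.4 kcal/mol in eight of ten; this step is among those counted and lies inside that span. For a further step of this class, take 3.1 kcal/mol off its reaction energy at B3LYP-D3(BJ)/def2-SVP to estimate the one at ωB97M-V/def2-TZVP; the margin is 0.7 kcal/mol, that span's farthest reach from its median; it is the shift's spread that the margin measures: how near either level comes to the true value is another matter. On this step -33.6 kcal/mol less 3.1 kcal/mol gives -36.7 kcal/mol, which is the value computed at ωB97M-V/def2-TZVP to the tenth.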